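What sits on the atoms that react? You can read it straight off the step as drawn: `CC[C:5](C)=[C:1]=O.O=[C:8]=[CH:4]Br>>CC[C@@:5]1(C)[C:1](=O)[C@@H:4](Br)[C:8]1=O`. As drawn, from left to right, this step is a [2+2] cycloaddition of two ketenes to a cyclobutane-1,3-dione.

Start with the molecule on the left, `CC[C:5](C)=[C:1]=O`. An ethyl group and a methyl group sit on C5, and C5 is double-bonded to C1, the carbon that bears the oxygen. Now take its partner, `O=[C:8]=[CH:4]Br`. Here a bromine atom and a hydrogen sit on C4, and C4 is double-bonded to C8, which bears the oxygen of this ketene.

What do you find on the right? One molecule, `CC[C@:5]1(C)[C:8](=O)[C@H:4](Br)[C:1]1=O`, with a ring of four carbons. Which bonds are new? There are two: C5-C8 forms and C1-C4 forms, each joining a carbon of one ketene to a carbon of the other. And which bonds are gone? As drawn, no bond breaks: C5-C1 drops to a single bond, and C4-C8 drops to a single bond. Where do the oxygens end up? C1 and C8 are now carbonyl carbons facing each other across the ring, with C5 and C4 between them. What is new at those two atoms? C5 and C4 are the stereocentres of the product, each drawn with a defined configuration.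

Throughout this class two molecules become one; geometries, harmonic frequencies and energies are all computed at B3LYP-D3(BJ)/def2-SVP in the gas phase; each reaction energy is the difference between the separate, relaxed molecules of the two sides: what the product side has, less what the reactant side has; each species counts as an ideal gas at 1 atm, 298.15 K. In electronic energy the reaction energy is -34.5 kcal/mol, in free energy -17.8 kcal/mol: this step's correction comes to +16.7 kcal/mol. +14.3 kcal/mol is the entropy term by itself: two freely moving molecules have become one, which trades translation and rotation for vibration; beside the entropy term stands +2.4 kcal/mol of zero-point energy and thermal enthalpy. Over all 22,021 computed steps in which two molecules become one, whatever their class, none larger than 28 non-hydrogen atoms, +18.1 kcal/mol is the median correction, and from +16.1 kcal/mol to +19.7 kcal/mol lie four in five; without a class to go by, the estimate is the electronic reaction energy plus 18.1 kcal/mol, give or take 2.0 kcal/mol. That count is mostly of cycloadditions, though, and a whole class of any kind can lie outside its margin, often at about 15 kcal/mol. For the 52 steps counted in this class alone the correction has a median of +16.6 kcal/mol and spans +15.8 kcal/mol to +17.3 kcal/mol in four cases of five; the step told here stands inside that range. The reaction energy in free energy of a further step of this class is estimated by its electronic reaction energy plus 16.6 kcal/mol, the margin being 0.8 kcal/mol, as far as that range reaches from the median; such a margin covers the correction alone and says nothing of how accurate either reaction energy is. For this step the count of molecules alone leads to -16.4 kcal/mol, the calculation to -17.8 kcal/mol: a gap of 1.4 kcal/mol, inside the count's margin of 2.0 kcal/mol. The class's rule yields -34.5 kcal/mol plus 16.6 kcal/mol, that is -17.9 kcal/mol, and leaves 0.1 kcal/mol to the computed -17.8 kcal/mol: inside the class's margin of 0.8 kcal/mol; of the two the class's rule lands nearer.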